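How far along its path does the saddle point of this step lie, and where does that place stand among the steps of its class?

At the reactant end of the path every bond is still as drawn on the left of this scheme: `N#CC1=CC(=O)[CH:7]=[CH:9]C1=O.FC(F)(F)[C:4](=[O:6])[O:5][OH:2]>>N#CC1=CC(=O)[C@H:7]2[C@@H:9](C1=O)[O:2]2.FC(F)(F)[C:4]([OH:6])=[O:5]`. The step drawn here, read from left to right, is an epoxidation of an alkene by a peracid (the Prilezhaev reaction).

The alkene partner, `N#CC1=CC(=O)[CH:7]=[CH:9]C1=O`, is a quinone: a six-membered ring of carbon atoms with two carbonyl groups across the ring from each other, two ring double bonds and a cyano group on one ring carbon. The double bond that reacts joins C7 and C9, and the cyano group stands on neither of these atoms. Each of C7 and C9 carries one hydrogen and is bonded to a ring carbonyl carbon. The carbonyl carbon next to C9 is bonded in turn to the ring carbon with the cyano group. The carbonyl carbon next to C7 is bonded to a ring carbon with a hydrogen, and the second ring double bond joins that carbon to the one with the cyano group.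

The peracid, `[O:6]=[C:4]([O:5][OH:2])C(F)(F)F`, is trifluoroperacetic acid. Its C4 bears the trifluoromethyl group, a double bond to O6 and a single bond to O5; O5 is bonded to O2, and O2 carries H2.

Three bonds form in this step and two break. O2 is the oxygen that passes to the alkene: C7-O2 forms, C9-O2 forms and O2-O5 breaks, so O2 ends up bonded to both ring carbons in the epoxide `N#CC1=CC(=O)[C@@H:7]2[O:2][C@@H:9]2C1=O`. H2 leaves O2 in the same step: O2-H2 breaks and H2-O6 forms. C7-C9 drops to a single bond. On the peracid side, O5-C4 rises to a double bond and C4-O6 drops to a single bond. The second product, `[O:5]=[C:4]([OH:6])C(F)(F)F`, is trifluoroacetic acid, with the former H2 on O6, O5 as its carbonyl oxygen and the trifluoromethyl group still on C4. In the epoxide, C7 and C9 each keep their hydrogen and their carbonyl neighbour, and the cyano group and the second ring double bond stay as drawn on the left.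

A bond's progress is the share made of its change in Wiberg bond order from end to end of the path; the energies, electronic, in the gas phase, at B3LYP-D3(BJ)/def2-SVP, count from the complex of the two partners. 23.1 kcal/mol up to the saddle point, -48.1 kcal/mol from end to end of the path. The saddle point in numbers: C7-O2 2.00 Å (bond order 0.35), C9-O2 2.00 Å (bond order 0.35), H2-O6 1.55 Å (bond order 0.19), O2-H2 1.03 Å (bond order 0.67) and O2-O5 1.87 Å (bond order 0.48). There the several forming and breaking bonds have come 33% of their way on the mean; in its class, 120 steps computed alike, the median is 28% and eight of ten lie between 23% and 32%: this step lies at the upper edge of that span. Of these steps the half with a reaction energy of -52.6 kcal/mol or under has its saddle points at a median of 27%, the other half at 29%: in this class the bonds have come less far at the saddle points of the more downhill steps; this step is of the less downhill half. Its class beside two others computed alike, in the order of their median reaction energies; each gives that median and the median of how far the bonds have come at the saddle points: this step's own class, 120 steps: -52.6 kcal/mol, 28%; 142 steps of the kind a loss of carbon dioxide from a beta-lactone ([2+2] cycloreversion to an alkene): -14.7 kcal/mol, 59%; 67 steps of the kind a [1,7]-sigmatropic hydrogen shift: -3.7 kcal/mol, 49%.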